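Take a look at the step as drawn, and keep your eye on the groups at its labelled atoms: `C[C:3](=[CH2:7])[C:1](c1ccc([N+](=O)[O-])cc1)=[N+:4]=[N-:6]>>C[C:3]1=[C:1](c2ccc([N+](=O)[O-])cc2)[N:4]=[N:6][CH2:7]1`. As drawn, from left to right, this step is a 1,5-electrocyclisation of a vinyldiazo compound to a 3H-pyrazole.

What sits at the reacting atoms? On the left you have an open chain. C1 carries the diazo unit, which runs through N4 out to N6, and it also carries a phenyl ring with a nitro group para to C1. Next to it stands C3, which bears a methyl group and is joined by a double bond to C7. And C7? It is a methylene end, with two hydrogens and no other substituent. Where do the formal charges lie? N4 carries a positive one and N6 a negative one, and the nitro group has its own pair.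

Which bond is new? You join the two ends of the chain: C7-N6 forms. What becomes of the double bond at C7? C7-C3 drops to a single bond, C3-C1 rises to a double bond, and C1-N4 drops to a single bond. Neither N4 nor N6 carries a formal charge on the right-hand side. Read round the product and you find a five-membered ring made up of C3, C1, N4, N6 and C7.

A barrier is counted from the reactant at its lowest located minimum; the barriers told here are electronic energies, all at B3LYP-D3(BJ)/def2-SVP; every structure stays as optimised in the gas phase; a solvent model changes the energy alone. The barrier of this step is 23.4 kcal/mol in a conductor-like polarizable continuum model of acetonitrile, 22.7 kcal/mol in the SMD (solvation model based on density) continuum model of acetonitrile; that makes a shift of -0.7 kcal/mol. Among the steps counted for the class, 97 in all, the same change of model shifts the barrier by -0.6 kcal/mol in the median, and by -0.7 kcal/mol to -0.3 kcal/mol in eight of ten; this step is one of the counted; it lies at the lower edge of that span. Turning to a further step of this class, take 0.6 kcal/mol off the value in the conductor-like model of acetonitrile, and the result estimates that step's barrier in the SMD model of acetonitrile, plus or minus 0.3 kcal/mol (so far does the span reach from its median); that margin is on the change of model alone. For the step at hand, 23.4 kcal/mol less 0.6 kcal/mol gives 22.8 kcal/mol, and the calculation in the SMD model of acetonitrile has 22.7 kcal/mol, and that leaves 0.1 kcal/mol, inside the margin; with nothing taken off the gap would be 0.7 kcal/mol.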